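`C1CC[S:8]CC1.[CH3:7][F:9]`

One partner is a saturated ring of six atoms, five carbons and one sulfur. S8 is that sulfur, and a ring methylene sits on each side of it. C7 is a methyl carbon, with three hydrogens and F9 on it. The reaction as drawn is `C1CC[S:8]CC1.[CH3:7][F:9]>>C1CC[S+:8]([CH3:7])CC1.[F-:9]`. As drawn, from left to right, this step is a bimolecular alkylation of a sulfide by an alkyl halide to a sulfonium salt. The new bond S8-C7 forms and C7-F9 breaks. On the right-hand side S8 carries a formal positive charge, and F9 stands there as fluoride with a formal negative charge.

What should one expect from these structures? The forecaster judged the carbon-fluorine bond strong. It reasoned that fluoride would be a poor leaving group at carbon. The forecaster thought the medium would stabilise the charge on F9 only partially. It argued that the large, diffuse lone pair on S8 would give a new bond that stayed weak until C7-F9 had stretched considerably. The forecaster expected the breaking of C7-F9 to run ahead of the formation of S8-C7 along the path. It concluded that the transition state should be late. The forecaster pictured a single saddle and no intermediate, and it expected the path to run in one stage. The forecaster reasoned that the strong carbon-fluorine bond and the charge separation in the products would govern the height of the barrier.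

The path comes next. The level is B3LYP-D3(BJ)/ma-def2-SVP (with p functions on hydrogen) in a conductor-like polarizable continuum model of acetonitrile and the energies are given in electronic energy, unless something else is named; a barrier is counted from the complex of the two partners; the geometries were optimised in that medium too. The bond orders are of Wiberg's kind, in the IAO basis and the charges are IAO charges.

How do S8-C7 and C7-F9 stand on the climb? 23% into the stretch of the path in which the bonds change, the electronic energy at B3LYP-D3(BJ)/ma-def2-SVP (with p functions on hydrogen) in a conductor-like polarizable continuum model of acetonitrile stands at 15.3 kcal/mol above the complex of the two partners; S8-C7 is 2.56 Å long (bond order 0.18), C7-F9 is 1.62 Å long (0.67).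

Where does the transition state lie? The transition state lies at 55% of the stretch of the path in which the bonds change. The blind forecast that the transition state would be late does not hold: judged by how far the bond changes have come at the transition state, 58% on average (under 40% early, over 60% late), the transition state is central; the per cent of the stretch says where it lies on the way, which is another measure. As to the sequence, the blind forecast that C7-F9 would change before S8-C7 along the path has the numbers leaning in its favour: the bond orders, set against a full single bond, put C7-F9 ahead, though not by enough on every measure for a firm call.

How many stages does the path have? The forecast that the path would run in one stage holds: the path has a single stage.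

How high is the barrier? The calculation gives a barrier in electronic energy above the complex of the two partners at ωB97M-V/def2-TZVP//B3LYP-D3(BJ)/ma-def2-SVP (with p functions on hydrogen) in a conductor-like polarizable continuum model of acetonitrile that comes to 32.3 kcal/mol. Beside it stands a barrier in electronic energy above the complex of the two partners at B3LYP-D3(BJ)/ma-def2-SVP (with p functions on hydrogen) in a conductor-like polarizable continuum model of acetonitrile that comes to 25.6 kcal/mol. The blind forecast of 32.0 kcal/mol for the barrier in electronic energy above the complex of the two partners at B3LYP-D3(BJ)/ma-def2-SVP (with p functions on hydrogen) in a conductor-like polarizable continuum model of acetonitrile lies 6.4 kcal/mol over the calculated value.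

Where do S8-C7 and C7-F9 stand on the far side of the saddle? 73% into the stretch of the path in which the bonds change, the electronic energy at B3LYP-D3(BJ)/ma-def2-SVP (with p functions on hydrogen) in a conductor-like polarizable continuum model of acetonitrile stands at 22.8 kcal/mol above the complex of the two partners; S8-C7 is 2.13 Å long (bond order 0.73), C7-F9 is 2.11 Å long (0.18). The point at 73% of that stretch is not the path's end: its energy stands 18.4 kcal/mol above the minimum at the product end of the path. The calculation finds a reaction energy in electronic energy between the minima at the two ends of the path at B3LYP-D3(BJ)/ma-def2-SVP (with p functions on hydrogen) in a conductor-like polarizable continuum model of acetonitrile that comes to 4.4 kcal/mol.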